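Consider `[CH:2]#[N+:4][S-:5].FC(F)(F)[N:6]=[CH2:9]>>FC(F)(F)[N:6]1[CH:2]=[N:4][S:5][CH2:9]1`. On one side, C2 carries one hydrogen and a triple bond to N4, and N4, with its formal positive charge, links C2 to S5, which bears a formal negative charge. On the other side, a trifluoromethyl group sits on N6, the imine nitrogen, and C9 is a methylene end. The new bonds are C2-N6 and S5-C9, C2-N4 drops to a double bond, and N6-C9 drops to a single bond. The product holds a five-membered ring. The step drawn here, read from left to right, is a 1,3-dipolar cycloaddition of a nitrile sulfide to an imine.

How high is the barrier of this step, and in which kind of energy? From which starting point is it counted, and how far does the number move when the kind of energy or the starting point changes?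

Unless something else is named, an energy here is an electronic energy at ωB97M-V/def2-TZVP on geometries from B3LYP-D3(BJ)/def2-SVP in the gas phase, and a barrier is counted from the separated molecules. The calculation assigns the step a barrier of 2.5 kcal/mol in electronic energy above the separated molecules at ωB97M-V/def2-TZVP//B3LYP-D3(BJ)/def2-SVP in the gas phase. Zero-point energy is the next term, and with it the saddle point stands at a barrier of 3.8 kcal/mol in electronic energy with zero-point energy above the separated molecules at ωB97M-V/def2-TZVP//B3LYP-D3(BJ)/def2-SVP in the gas phase. Enthalpy is the kind after that, with a barrier of 3.0 kcal/mol in enthalpy above the separated molecules at ωB97M-V/def2-TZVP//B3LYP-D3(BJ)/def2-SVP in the gas phase. The free energy then brings a barrier of 14.5 kcal/mol in free energy (harmonic, 1 atm) above the separated molecules at ωB97M-V/def2-TZVP//B3LYP-D3(BJ)/def2-SVP in the gas phase.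

In the treatment of low modes after Grimme, each vibration's entropy lies between that of a harmonic oscillator and that of a free rotor, the softer vibration lying nearer the rotor, while zero-point energy and enthalpy stay harmonic. That treatment gives a barrier of 15.2 kcal/mol in free energy (low modes after Grimme, 1 atm) above the separated molecules at ωB97M-V/def2-TZVP//B3LYP-D3(BJ)/def2-SVP in the gas phase. With the other standard state, the harmonic treatment comes to a barrier of 12.6 kcal/mol in free energy (harmonic, 1 M) above the separated molecules at ωB97M-V/def2-TZVP//B3LYP-D3(BJ)/def2-SVP in the gas phase, and the treatment after Grimme comes to a barrier of 13.3 kcal/mol in free energy (low modes after Grimme, 1 M) above the separated molecules at ωB97M-V/def2-TZVP//B3LYP-D3(BJ)/def2-SVP in the gas phase.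

The separated molecules are one zero. The complex that the two partners form is another. Counted from it, the step has a barrier of 8.9 kcal/mol in electronic energy above the complex of the two partners at ωB97M-V/def2-TZVP//B3LYP-D3(BJ)/def2-SVP in the gas phase. The treatment after Grimme gives, from the same complex, a barrier of 10.8 kcal/mol in free energy (low modes after Grimme, 1 atm) above the complex of the two partners at ωB97M-V/def2-TZVP//B3LYP-D3(BJ)/def2-SVP in the gas phase. As for the distance between the two zeros, counted from the complex of the two partners the barrier in electronic energy at B3LYP-D3(BJ)/def2-SVP in the gas phase is 8.0 kcal/mol higher than counted from the separated molecules. Keep basis-set superposition in mind: with a double-zeta basis, partners that sit close use each other's basis functions, so the complex and the saddle point both come out a few kcal/mol too low relative to the separated molecules.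

Where does the step lead? The path shows a -37.9 kcal/mol reaction energy in electronic energy between the minima at the two ends of the path at B3LYP-D3(BJ)/def2-SVP in the gas phase. The step has a -44.3 kcal/mol reaction energy in electronic energy between the minima at the two ends of the path at ωB97M-V/def2-TZVP//B3LYP-D3(BJ)/def2-SVP in the gas phase.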